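In `CS[C:1](=[S:2])[O:6][C@@H:5](C)[CH2:8]CCOC(C)=O>>CS[C:1]([SH:2])=[O:6].CC(=O)OCC/[CH:8]=[CH:5]\C`, the bonds to be made and broken are H8-S2, which forms, and H8-C8 and C5-O6, which break. As drawn, from left to right, this step is a Chugaev elimination. The reactant `CS[C:1](=[S:2])[O:6][C@@H:5](C)[CH2:8]CCOC(C)=O` is a xanthate ester. Its C1 carries a methylsulfanyl group, the thione sulfur S2 and the oxygen O6, and O6 links C1 to C5. C5 is a stereocentre bearing a methyl group, one hydrogen and C8. C8 is a methylene carbon that holds H8 and a further hydrogen, and a two-carbon chain runs from it to the oxygen of an acetate ester. H8 passes from C8 to S2, and O6 leaves C5 while remaining on C1. At the transition state, the reacting atoms H8, S2, C1, O6, C5 and C8 form a ring of six atoms. C1-S2 drops to a single bond, while O6-C1 and C8-C5 each rise to a double bond. One molecule gives two. One product, `CS[C:1](=[O:6])[SH:2]`, has C1 bearing the methylsulfanyl group, the carbonyl oxygen O6 and the thiol sulfur S2, which now holds the former H8. The other product, `C/[CH:5]=[CH:8]\CCOC(C)=O`, is an alkenyl acetate in which the methyl group on C5 and the acetoxyethyl chain on C8 stand cis across the new double bond, as drawn. One set of geometries, optimised at B3LYP-D3(BJ)/def2-SVP, serves both levels; a reaction energy is the difference between the separate, relaxed molecules of the two sides; all energies are electronic energies in the gas phase. This step's reaction energy is 18.3 kcal/mol at B3LYP-D3(BJ)/def2-SVP and 15.2 kcal/mol at ωB97M-V/def2-TZVP; the shift is -3.1 kcal/mol. Within the class, over 224 counted steps, the shift has a median of -2.2 kcal/mol, eight of ten from -3.4 kcal/mol to -0.6 kcal/mol; this step is among those counted and lies inside that span. For a further step of this class, the reaction energy at ωB97M-V/def2-TZVP is estimated as the one at B3LYP-D3(BJ)/def2-SVP less 2.2 kcal/mol, usually to within 1.6 kcal/mol (how far that span reaches from its median); what the margin covers is the shift's spread among the counted steps, not the error of either level; a margin of more than half the median (1.6 kcal/mol on 2.2 kcal/mol) leaves the sign of the shift settled in eight cases of ten and its size open between -3.4 kcal/mol and -0.6 kcal/mol: what carries over is which way, not how far. Applied to this step, the rule turns 18.3 kcal/mol into 16.1 kcal/mol (less 2.2 kcal/mol); at ωB97M-V/def2-TZVP the calculation gives 15.2 kcal/mol; the two values lie 0.9 kcal/mol apart, inside the margin; without the median shift the two values lie 3.1 kcal/mol apart.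

How often such an estimate holds was counted on some computed cases of the class; for further cases it may hold less often.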